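A forecaster's first thought, given only two structures and an arrow, would be to ask which atoms the arrow moves. The step in question is `O[CH3:7].[H]/[N:9]=[CH:3]/[CH:6]=[C:5]=C>>C=[C:5](/[CH:6]=[CH:3]\[NH2:9])[CH2:7]O`. Partner A is `[CH3:7]O`, which bears H7 and C7, and partner B is `[H]/[N:9]=[CH:3]/[CH:6]=[C:5]=C`, which bears C3, C5, C6 and N9. In the drawing H7 leaves C7 and ends up on N9, while C7 ends up on C5, the middle carbon of the allene. So two bonds form, C7-C5 and N9-H7, and one breaks, C7-H7. Along the chain, N9-C3 drops to a single bond, C6-C3 rises to a double bond and C5-C6 drops to a single bond. The reacting atoms C7, H7, N9, C3, C6 and C5 form a ring of six atoms at the transition state.

The forecaster reasoned that a saturated alcohol carbon is a poor source of a transferred hydrogen. It expected the hydrogen to move with scant polar help. The forecaster thought that the hydroxyl group on C7 would help a little by weakening the bond to H7. It reasoned that the imine nitrogen should be a good landing place for H7 because the new bond there is strong. The barrier was expected to stand above those of ordinary pericyclic steps with activated hydrogen sources. The forecaster argued that the strength of C7-H7 and the rehybridisation of C5 should keep the changes fairly even. It expected C7-H7 to be stretched at the transition state, and it expected the C7-C5 distance to be typical of a forming sigma bond in a cyclic array. The forecaster concluded that the energy gained in reaching the conjugated product would leave the transition state central.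

Now the geometry. Take the bond that breaks. The optimised structure has C7-H7 at 1.11 Å at the reactant end of the path and C7-H7 at 1.49 Å at the transition state. The forecast of 1.35 Å for C7-H7 is 0.14 Å shorter than the calculated value. On the new partner of the hydrogen, the calculation finds N9-H7 at 1.23 Å and N9-H7 at 1.02 Å at the product end of the path. The bond between the two carbons comes next, with C7-C5 at 2.47 Å at the transition state and C7-C5 at 1.51 Å at the product end of the path. As to this distance, the blind forecast of 2.20 Å for C7-C5 at the transition state is 0.27 Å shorter than the calculated value.

Lengths alone leave open how far each change has gone. Charges are IAO charges and bond orders are Wiberg bond orders in the IAO basis, at B3LYP-D3(BJ)/def2-SVP. The three bonds that form or break show C7-C5 with a bond order of 0.27 at the transition state, N9-H7 with a bond order of 0.52 and C7-H7 with a bond order of 0.36. The three bonds of the chain from C5 to N9 have their own values, with N9-C3 with a bond order of 1.50, C6-C3 with a bond order of 1.30 and C5-C6 with a bond order of 1.52. Now the progress of each bond. C7-C5 has covered 26% of the way to its product bond order, and N9-H7 has covered 62% of the way to its product bond order. C7-H7 has covered 61% of the way to its product bond order. N9-H7 and C7-H7 are about equally far along at the transition state, and at the transition state, C7-C5 is less advanced than N9-H7. The changes are thus less even than the forecaster expected. Over the whole path, along the path C7-H7 and N9-H7 change together, and along the path C7-C5 lags behind N9-H7. The path runs in one stage. On average the three forming and breaking bonds stand at 50% of their change in bond order at the transition state. The blind forecast that the transition state would be central holds: this is a central transition state.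

Now the charges, each beside its reactant value. For the hydrogen in transit the calculation shows 0.12 e on H7 at the reactant end of the path and 0.21 e on H7 at the transition state. The nitrogen that receives it carries -0.42 e on N9 at the reactant end of the path and -0.40 e on N9 at the transition state. Between the two molecules, partner A has given up 0.08 e of charge at the transition state, and partner B has taken up 0.08 e of charge at the transition state. The frontier orbitals of the pair are the next thing to look at. The gap from the HOMO of partner B to the LUMO of partner A at B3LYP-D3(BJ)/def2-SVP, 8.4 eV, is larger than the gap from the HOMO of partner A to the LUMO of partner B at B3LYP-D3(BJ)/def2-SVP, 6.0 eV.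

What remains is the cost of the step. What follows is electronic energy at ωB97M-V/def2-TZVP on geometries from B3LYP-D3(BJ)/def2-SVP in the gas phase wherever nothing else is named, with each barrier counted from the separated molecules. One part of that cost is the work of bringing each molecule into the shape it has at the top of the climb. The electronic distortion energy of partner B at B3LYP-D3(BJ)/def2-SVP in the gas phase, 19.1 kcal/mol, is smaller than that of partner A, 34.8 kcal/mol. Set against this work stands an electronic interaction energy of -19.4 kcal/mol between the two distorted partners at the transition state at B3LYP-D3(BJ)/def2-SVP in the gas phase. The 34.8 kcal/mol of electronic energy to distort partner A, the 19.1 kcal/mol of electronic energy to distort partner B and the electronic interaction energy of -19.4 kcal/mol between them add up to the barrier of 34.5 kcal/mol in electronic energy above the separated molecules at B3LYP-D3(BJ)/def2-SVP in the gas phase. For the whole step, the calculation arrives at a 44.0 kcal/mol barrier in electronic energy above the separated molecules at ωB97M-V/def2-TZVP//B3LYP-D3(BJ)/def2-SVP in the gas phase. The blind forecast of 35.0 kcal/mol for the barrier in electronic energy above the separated molecules at ωB97M-V/def2-TZVP//B3LYP-D3(BJ)/def2-SVP in the gas phase lies 9.0 kcal/mol under the calculated value.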